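`CO[C:3](=[O:8])[CH-:4][N+:1]#[C:2]c1ccc(F)cc1>>CO[c:3]1[o:8][c:2](-c2ccc(F)cc2)[n:1][cH:4]1`

`CO[C:3](=[O:8])[CH-:4][N+:1]#[C:2]c1ccco1>>CO[c:3]1[o:8][c:2](-c2ccco2)[n:1][cH:4]1`

Each of the two reactions drawn here, read from left to right, is a ring closure of a C-acyl nitrile ylide to an oxazole.

The one change between the two structures is the group on C2. The 4-fluorophenyl member has a benzene ring there, with fluorine opposite the point of attachment, and the 2-furyl member has a furan ring, joined through the carbon next to its ring oxygen. C2 is the carbon triply bonded to N1, and it gains a new bond in the reaction, so the changed group stands directly on a reacting atom.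

The rest of the starting molecule is the same in both members. N1 carries the formal plus charge and is bonded to C4, the CH carbon with the formal minus charge. C4 is bonded to C3, the carbonyl carbon of a methyl ester, and O8 is the carbonyl oxygen.

In both reactions C2-O8 forms and no bond breaks. This closes a five-membered ring of C2, N1, C4, C3 and O8. C3-O8 drops to a single bond, C4-C3 rises to a double bond, and the triple bond C2-N1 becomes a double bond. The products are neutral oxazoles, with the methoxy group on C3, hydrogen on C4 and the 4-fluorophenyl or 2-furyl group on C2.

The two barriers have the same kind of zero: the reactant at its lowest located minimum; the barriers are given in electronic energy, in the gas phase; the geometries come from B3LYP-D3(BJ)/def2-SVP for both levels; at 1.0 kcal/mol or less a gap counts as too close to call.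

At B3LYP/def2-SVP, the 4-fluorophenyl member has a barrier of 8.2 kcal/mol and the 2-furyl member one of 10.0 kcal/mol: the two lie 1.8 kcal/mol apart, and the 4-fluorophenyl member has the lower barrier.

The 4-fluorophenyl member's barrier stands at 7.1 kcal/mol and the 2-furyl member's at 8.8 kcal/mol at B3LYP-D3(BJ)/def2-SVP; the gap is 1.7 kcal/mol, and the lower barrier is the 4-fluorophenyl member's.

The barriers move by -1.1 kcal/mol for the 4-fluorophenyl member and by -1.2 kcal/mol for the 2-furyl member between B3LYP/def2-SVP and B3LYP-D3(BJ)/def2-SVP: the gap (the 2-furyl member's barrier less the 4-fluorophenyl member's) goes from +1.8 kcal/mol to +1.7 kcal/mol and so moves by 0.1 kcal/mol.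

For the 39 pairs counted in this class, which 40 reactions make up, by size, the median move is 0.5 kcal/mol for a barrier and 0.2 kcal/mol for a gap, and eight gaps of ten move by 0.4 kcal/mol or less; the order that is called at B3LYP/def2-SVP, in 16 pairs, stands at B3LYP-D3(BJ)/def2-SVP in 16, is turned round in none and is too close to call in none; this pair is among those counted.

With a further pair of the class in view, take the gap at B3LYP/def2-SVP as the estimate of the gap at B3LYP-D3(BJ)/def2-SVP, usually to within 0.4 kcal/mol; a barrier by itself moves by 0.5 kcal/mol in the median, at least twice as far as a gap (0.2 kcal/mol); none of these numbers says how accurate either level is.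

Here the gap moves by 0.1 kcal/mol, which is within the allowance of 0.4 kcal/mol; the 4-fluorophenyl member has the lower barrier at B3LYP/def2-SVP and at B3LYP-D3(BJ)/def2-SVP alike: the order holds.

How often such an estimate holds was counted on some computed cases of the class; for further cases it may hold less often.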